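What is the barrier of the step `CC[C@@:2]1(c2ccc(F)cc2)[CH2:7][C:8](=O)[O:5]1>>CC[C:2](c1ccc(F)cc1)=[O:5].O=[C:8]=[CH2:7]`, and which energy does that word name?

C2 carries an ethyl group and a para-fluorophenyl group, and it is bonded to O5 and to C7. C7 is a methylene group next to C8, the carbonyl carbon of the ester group, and C8 is bonded to O5. The drawn ring has four atoms. C7-C2 breaks and O5-C8 breaks. C2-O5 rises to a double bond, giving the ketone, and C7-C8 rises to a double bond, giving the ketene.

As drawn, from left to right, this step is a [2+2] cycloreversion of a beta-lactone to a ketene and a carbonyl compound.

From these structures one would expect stretching C7-C2 to leave a partial positive charge on C2. The forecaster reasoned that the aryl ring and the lone pairs of O5 would stabilise that charge. It reasoned that the ester carbonyl would stabilise the negative charge on C7. The groups on C2 should therefore ease the climb, and the forecaster expected the fluorine to matter little. For the end of the step, the forecaster expected the conjugated aryl ketone to favour the products. It judged that the ketene would be a high-energy partner against that. Two sigma bonds traded for two pi bonds should leave the products above the reactant.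

For the numbers, what follows is electronic energy at ωB97M-V/def2-TZVP on geometries from B3LYP-D3(BJ)/def2-SVP in the gas phase wherever nothing else is named, with each barrier counted from the reactant at its lowest located minimum. The calculation gives a barrier of 54.3 kcal/mol in electronic energy above the reactant at its lowest located minimum at ωB97M-V/def2-TZVP//B3LYP-D3(BJ)/def2-SVP in the gas phase.

The blind forecast of 33.0 kcal/mol for the barrier in electronic energy above the reactant at its lowest located minimum at ωB97M-V/def2-TZVP//B3LYP-D3(BJ)/def2-SVP in the gas phase lies 21.3 kcal/mol under the calculated value.

What happens to this number when the energy is no longer the bare electronic one? Zero-point energy is the vibrational energy that a molecule keeps even in its lowest vibrational state. With this term included, the saddle point stands at a barrier of 51.7 kcal/mol in electronic energy with zero-point energy above the reactant at its lowest located minimum at ωB97M-V/def2-TZVP//B3LYP-D3(BJ)/def2-SVP in the gas phase. Enthalpy is the next kind, with a barrier of 52.1 kcal/mol in enthalpy above the reactant at its lowest located minimum at ωB97M-V/def2-TZVP//B3LYP-D3(BJ)/def2-SVP in the gas phase. Free energy comes after it, and the harmonic treatment yields a barrier of 51.4 kcal/mol in free energy (harmonic, 1 atm) above the reactant at its lowest located minimum at ωB97M-V/def2-TZVP//B3LYP-D3(BJ)/def2-SVP in the gas phase. Changing the standard state brings a barrier of 51.4 kcal/mol in free energy (harmonic, 1 M) above the reactant at its lowest located minimum at ωB97M-V/def2-TZVP//B3LYP-D3(BJ)/def2-SVP in the gas phase. The treatment of the low modes is a further choice, and it leads to a barrier of 51.4 kcal/mol in free energy (low modes after Grimme, 1 atm) above the reactant at its lowest located minimum at ωB97M-V/def2-TZVP//B3LYP-D3(BJ)/def2-SVP in the gas phase. With both choices made, the answer is a barrier of 51.4 kcal/mol in free energy (low modes after Grimme, 1 M) above the reactant at its lowest located minimum at ωB97M-V/def2-TZVP//B3LYP-D3(BJ)/def2-SVP in the gas phase.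

From where is the barrier counted? The minimum at the reactant end of the path is a starting point of its own, and from it the saddle point stands at a barrier of 54.3 kcal/mol in electronic energy above the minimum at the reactant end of the path at ωB97M-V/def2-TZVP//B3LYP-D3(BJ)/def2-SVP in the gas phase.

Where does the step lead? The path ends with a reaction energy of 23.7 kcal/mol in electronic energy between the minima at the two ends of the path at ωB97M-V/def2-TZVP//B3LYP-D3(BJ)/def2-SVP in the gas phase. The geometry method gives a reaction energy of 20.7 kcal/mol in electronic energy between the minima at the two ends of the path at B3LYP-D3(BJ)/def2-SVP in the gas phase. The separate molecules show a reaction energy of 26.7 kcal/mol in electronic energy between the separate, relaxed molecules of the two sides at ωB97M-V/def2-TZVP//B3LYP-D3(BJ)/def2-SVP in the gas phase.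

The blind forecast of 10.0 kcal/mol for the reaction energy in electronic energy between the separate, relaxed molecules of the two sides at ωB97M-V/def2-TZVP//B3LYP-D3(BJ)/def2-SVP in the gas phase lies 16.7 kcal/mol under the calculated value.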